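A: In `c1cncc([C:2]2=[CH:3][C:9](=[O:8])[C:1](=[O:10])[O:4]2)c1>>c1cncc([C:2]([CH:3]=[C:9]=[O:8])=[O:4])c1.[C-:1]#[O+:10]` two bonds have to break, O4-C1 and C1-C9, and no bond has to form between atoms that start out unbonded.

B: What does the starting ring look like as drawn?

A: The reactant `[O:8]=[C:9]1[CH:3]=[C:2](c2cccnc2)[O:4][C:1]1=[O:10]` has a five-membered ring of O4, C1, C9, C3 and C2. C1 carries the carbonyl oxygen O10, C9 carries the carbonyl oxygen O8, and C2 carries a six-membered ring with one nitrogen. C2 and C3 share the carbon-carbon double bond of the five-membered ring, and C3 bears the one hydrogen on that ring.

B: Then what becomes of C1 once both of those ring bonds are cut?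

A: C1 keeps O10 as its one remaining partner, so that pair leaves as carbon monoxide, `[C-:1]#[O+:10]`. C1-O10 ends as the triple bond of that small molecule.

B: And the remaining atoms of the ring?

A: They open into a chain, `[O:8]=[C:9]=[CH:3][C:2](=[O:4])c1cccnc1`, which runs from the six-membered ring through C2 and C3 to C9 and O8. O4 stays on C2, and O4-C2 rises to a double bond, so C2 becomes a ketone carbon. C3-C2 drops to a single bond. C9-C3 rises to a double bond, so C3, C9 and O8 form a ketene end.

B: Does any hydrogen change its place?

A: None does: the hydrogen on C3 stays on C3, and the six-membered ring is drawn alike on both sides. The five-membered ring is gone from the products, and O4 and C9 now stand at opposite ends of one open chain.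

B: How high is the saddle point on the way to these two fragments?

A: Each number in a solvent rests on single points at the gas-phase geometries, in electronic energy at B3LYP-D3(BJ)/def2-SVP, and is set against the gas phase; the barrier is counted from the minimum at the reactant end of the path; up to 0.5 kcal/mol counts as about the same. The calculation gives a barrier of 27.8 kcal/mol in the gas phase.

B: Acetonitrile raises the barrier by 3.4 kcal/mol in the conductor-like model and raises it by 4.7 kcal/mol in SMD.

A: Toluene raises the barrier by 1.8 kcal/mol in the conductor-like model and raises it by 2.9 kcal/mol in SMD.

B: In the conductor-like model the barrier comes out 1.6 kcal/mol higher in acetonitrile than in toluene.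

A: As drawn in the reactant, C1 is bonded to O4, C9 and O10.

B: The charges are IAO charges.

A: The labelled atoms are the ring atoms O4, C1, C2, C3 and C9 with the carbonyl oxygens O8 and O10 as drawn, and at them O4-C1 and C1-C9 break while O4-C2, C1-O10, C9-C3 and C3-C2 change order.

B: Signs aside, the labelled atoms bear about as much charge at the transition state as at the reactant end of the path. In every 100 steps computed alike whose labelled atoms bear about as much charge, signs aside, at the transition state, acetonitrile in the conductor-like model lowers the barrier in 47, raises it in 18 and leaves it about the same in 35: this step belongs to the 18 with the higher barrier; in SMD acetonitrile raises this step's barrier.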